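The dimethoxymethyl member: `COC(OC)[CH2:1]/[CH:8]=[CH:10]\[CH:2]=[CH:9]/[CH:11]=[CH2:5]>>COC(OC)/[CH:1]=[CH:8]/[CH:10]=[CH:2]\[CH:9]=[CH:11]/[CH3:5]`

The carbamoyl member: `NC(=O)[CH2:1]/[CH:8]=[CH:10]\[CH:2]=[CH:9]/[CH:11]=[CH2:5]>>NC(=O)/[CH:1]=[CH:8]/[CH:10]=[CH:2]\[CH:9]=[CH:11]/[CH3:5]`

Each of the two reactions drawn here, read from left to right, is a [1,7]-sigmatropic hydrogen shift.

Both reactions share one skeleton: an open chain of seven carbon atoms, read from C1 through C8, C10, C2, C9 and C11 to C5, with double bonds drawn at C8-C10, C2-C9 and C11-C5. C1 is a saturated carbon that bears H1, and C5 is a methylene end. In the dimethoxymethyl member and the carbamoyl member alike, the bond H1-C1 breaks and the bond H1-C5 forms, placing H1 at the opposite end of the chain. Along the chain, C1-C8, C10-C2 and C9-C11 each rise to a double bond, while C8-C10, C2-C9 and C11-C5 each drop to a single bond. The two members differ in one group, and it stands directly on C1, a reacting atom: the dimethoxymethyl member carries there a carbon bearing two methoxy groups and one hydrogen, the carbamoyl member a carbonyl carbon bearing an amino group. No bond within that group changes as drawn. Each product is again an open chain, with the group on C1, now a carbon of the double bond to C8, and a methyl group at C5, which holds the former H1.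

The barriers are given in electronic energy, all of them at B3LYP-D3(BJ)/def2-SVP; for either member a barrier is the height above the reactant at its lowest located minimum; the energies in both media rest on the geometries optimised in the gas phase; which barrier is the lower is said only for gaps over 1.0 kcal/mol.

The barriers in the gas phase are 20.3 kcal/mol for the dimethoxymethyl member and 18.9 kcal/mol for the carbamoyl member, a gap of 1.4 kcal/mol with the carbamoyl member as the lower.

In a conductor-like polarizable continuum model of toluene the calculation gives 20.7 kcal/mol for the dimethoxymethyl member and 18.9 kcal/mol for the carbamoyl member; the carbamoyl member's is the lower by 1.8 kcal/mol.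

Between the gas phase and the conductor-like model of toluene the two barriers move by +0.4 kcal/mol (the dimethoxymethyl member) and 0.0 kcal/mol (the carbamoyl member); taken as the carbamoyl member's barrier less the dimethoxymethyl member's, the gap is -1.4 kcal/mol in the gas phase and -1.8 kcal/mol in the conductor-like model of toluene, a move of 0.4 kcal/mol.

Among 164 counted pairs that 66 reactions of the class form, the same change of medium moves a barrier by 0.3 kcal/mol in the median and a pair's gap by 0.1 kcal/mol, sizes without sign; eight of ten gaps move by 0.3 kcal/mol or less; among the 102 pairs with a called gap in the gas phase the order is the same in the conductor-like model of toluene for 98, the other way round for none and too close to call for 4; this pair is one of those counted.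

Where a further pair of the class comes in, the gap in the conductor-like model of toluene is estimated as the gap in the gas phase, plus or minus 0.3 kcal/mol in eight cases of ten; the barriers themselves move at least twice as far: 0.3 kcal/mol in the median against 0.1 kcal/mol; how true the continuum model is lies outside these numbers.

Worked on this pair: a move of 0.4 kcal/mol, beyond the allowance of 0.3 kcal/mol; the order of the two holds, with the carbamoyl member the lower in the gas phase as in the conductor-like model of toluene.

How often such an estimate holds was counted on some computed cases of the class; for further cases it may hold less often.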